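Start with what the drawing of `[CH2:4]=[CH:8][C@H:1]([O:6][C:5](=[CH2:9])OC)C(C)=O` can be trusted for. C5 carries a methoxy group, O6 and a double bond to the methylene end C9. O6 leads to C1, and C1 carries an acetyl group, a hydrogen and C8. C8 is doubly bonded to the methylene end C4. The atoms C9, C5, O6, C1, C8 and C4 therefore make a chain with a double bond at each end, and the full change is `CO[C:5]([O:6][C@H:1](C(C)=O)[CH:8]=[CH2:4])=[CH2:9]>>CO[C:5](=[O:6])[CH2:9][CH2:4]/[CH:8]=[CH:1]\C(C)=O`.

What has to happen along that chain? C9-C4 forms and O6-C1 breaks. C5-O6 rises to a double bond, C1-C8 rises to a double bond, C9-C5 drops to a single bond and C8-C4 drops to a single bond. C5 and O6 end up in the ester group of the product, and the acetyl group stays on C1.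

Nothing in that list separates the rival paths: all four make and break the same bonds, and on each the reacting atoms form a ring of six atoms at the transition state. What, then, tells them apart? Only their names. The boat Z-alkene path and the chair Z-alkene path end at `CO[C:5](=[O:6])[CH2:9][CH2:4]/[CH:8]=[CH:1]\C(C)=O`, while the chair E-alkene path and the boat E-alkene path end at `CO[C:5](=[O:6])[CH2:9][CH2:4]/[CH:8]=[CH:1]/C(C)=O`. Chair and boat name the shape of the ring, and the acetyl carbonyl is s-cis to the forming C1-C8 double bond on all four paths. The boat Z-alkene and chair E-alkene paths start from the form drawn above, the chair Z-alkene and boat E-alkene paths from `[CH2:4]=[CH:8][C@@H:1]([O:6][C:5](=[CH2:9])OC)C(C)=O`, its mirror form at C1, but that choice is arbitrary, as either enantiomer can take any of these paths.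

Three things must be known for each path. How far have the two bonds come at the transition state? How high is the barrier? Does the shape of the ring, or the geometry of the new alkene, make any difference to either?

The yardstick for bond change needs fixing: the bond orders are of Wiberg's kind, in the IAO basis, at B3LYP-D3(BJ)/def2-SVP. The energy convention needs the same care: energies are given in electronic energy at ωB97M-V/def2-TZVP//B3LYP-D3(BJ)/def2-SVP in the gas phase, unless something else is named, and a barrier is counted from the reactant at its lowest located minimum.

How far has the boat Z-alkene path gone at its saddle point? C9-C4 has made 16% of its change in bond order at the transition state of the boat Z-alkene path, and O6-C1 has made 49% of its change in bond order. This path comes to a 27.9 kcal/mol barrier in electronic energy above the reactant at its lowest located minimum at ωB97M-V/def2-TZVP//B3LYP-D3(BJ)/def2-SVP in the gas phase on the boat Z-alkene path. Across the whole step it has a reaction energy of -37.7 kcal/mol in electronic energy between the separate, relaxed molecules of the two sides at ωB97M-V/def2-TZVP//B3LYP-D3(BJ)/def2-SVP in the gas phase on the boat Z-alkene path.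

Does a chair leading to the same alkene geometry change those figures? C9-C4 has made 19% of its change in bond order at the transition state of the chair Z-alkene path, and O6-C1 has made 44% of its change in bond order. The path shows a 26.9 kcal/mol barrier in electronic energy above the reactant at its lowest located minimum at ωB97M-V/def2-TZVP//B3LYP-D3(BJ)/def2-SVP in the gas phase on the chair Z-alkene path. Its whole step comes to a reaction energy of -36.7 kcal/mol in electronic energy between the separate, relaxed molecules of the two sides at ωB97M-V/def2-TZVP//B3LYP-D3(BJ)/def2-SVP in the gas phase on the chair Z-alkene path. The Z-alkene paths end at the same product, so the gap between their reaction energies can only come from the conformers computed.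

Now the E-alkene product, beginning with the chair. C9-C4 has made 19% of its change in bond order at the transition state of the chair E-alkene path, and O6-C1 has made 46% of its change in bond order. The calculation gives a 24.8 kcal/mol barrier in electronic energy above the reactant at its lowest located minimum at ωB97M-V/def2-TZVP//B3LYP-D3(BJ)/def2-SVP in the gas phase on the chair E-alkene path. For the whole step there is a reaction energy of -38.2 kcal/mol in electronic energy between the separate, relaxed molecules of the two sides at ωB97M-V/def2-TZVP//B3LYP-D3(BJ)/def2-SVP in the gas phase on the chair E-alkene path.

And the boat? C9-C4 has made 16% of its change in bond order at the transition state of the boat E-alkene path, and O6-C1 has made 49% of its change in bond order. This path has a 26.1 kcal/mol barrier in electronic energy above the reactant at its lowest located minimum at ωB97M-V/def2-TZVP//B3LYP-D3(BJ)/def2-SVP in the gas phase on the boat E-alkene path. Its whole step shows a reaction energy of -38.2 kcal/mol in electronic energy between the separate, relaxed molecules of the two sides at ωB97M-V/def2-TZVP//B3LYP-D3(BJ)/def2-SVP in the gas phase on the boat E-alkene path.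

Of the two E-alkene paths, which is favoured, and by what gap? The chair E-alkene path is favoured over the boat E-alkene path, of the paths computed. In numbers, going from the chair E-alkene path to the boat E-alkene path raises the barrier in electronic energy above the reactant at its lowest located minimum at ωB97M-V/def2-TZVP//B3LYP-D3(BJ)/def2-SVP in the gas phase by 1.3 kcal/mol, from 24.8 kcal/mol to 26.1 kcal/mol. And over the whole series? The lowest barrier in electronic energy above the reactant at its lowest located minimum at ωB97M-V/def2-TZVP//B3LYP-D3(BJ)/def2-SVP in the gas phase in the series is 24.8 kcal/mol, on the chair E-alkene path. The four paths span a range of 3.1 kcal/mol between the lowest and the highest value of the barrier in electronic energy above the reactant at its lowest located minimum at ωB97M-V/def2-TZVP//B3LYP-D3(BJ)/def2-SVP in the gas phase in the series. Which pairs can be told apart? The barrier in electronic energy above the reactant at its lowest located minimum at ωB97M-V/def2-TZVP//B3LYP-D3(BJ)/def2-SVP in the gas phase on the boat Z-alkene path, 27.9 kcal/mol, is higher than that on the chair E-alkene path, 24.8 kcal/mol. For the Z-alkene pair, the barrier in electronic energy above the reactant at its lowest located minimum at ωB97M-V/def2-TZVP//B3LYP-D3(BJ)/def2-SVP in the gas phase on the boat Z-alkene path, 27.9 kcal/mol, and that on the chair Z-alkene path, 26.9 kcal/mol, are about the same. Across the two remaining names, the barrier in electronic energy above the reactant at its lowest located minimum at ωB97M-V/def2-TZVP//B3LYP-D3(BJ)/def2-SVP in the gas phase on the chair Z-alkene path, 26.9 kcal/mol, and that on the boat E-alkene path, 26.1 kcal/mol, are about the same.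

What differs in the transition states themselves? How long is the new bond in each optimised structure? In rising order of the length of C9-C4 at the transition state: the chair Z-alkene path, 2.62 Å, and the chair E-alkene path, 2.63 Å, about the same; the boat Z-alkene path, 2.74 Å, and the boat E-alkene path, 2.75 Å, about the same. And the bond that breaks? In rising order of the length of O6-C1 at the transition state: the chair Z-alkene path, 1.81 Å; the chair E-alkene path, 1.86 Å, and the boat E-alkene path, 1.87 Å, and the boat Z-alkene path, 1.87 Å, about the same.

Where on the path do these structures stand? The transition state is early in all four paths. Which of the two bonds has come further on each path? At the transition state of the boat Z-alkene path, C9-C4 is less advanced than O6-C1, and at the transition state of the chair Z-alkene path, C9-C4 is less advanced than O6-C1. For the E-alkene pair, at the transition state of the chair E-alkene path, O6-C1 is further along than C9-C4, and at the transition state of the boat E-alkene path, O6-C1 is further along than C9-C4.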